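`C[Si](C)(C)O[C@@H:3]1[CH:6]=[CH:2][C:8]1=O>>C[Si](C)(C)O/[CH:3]=[CH:6]\[CH:2]=[C:8]=O`

`CC(C)[C@@H:3]1[CH:6]=[CH:2][C:8]1=O>>CC(C)/[CH:3]=[CH:6]\[CH:2]=[C:8]=O`

Read from left to right, both reactions drawn here are of one class: each is an electrocyclic ring opening of a cyclobutenone to a vinylketene.

The ring skeleton is the same in both reactions: each reactant is a cyclobutenone, a four-membered carbocycle holding one ketone carbonyl and one carbon-carbon double bond. With the labels of both reactions, C8 is the carbonyl carbon, C2 and C6 are the two alkene carbons, and C3 is the saturated ring carbon, which joins C6 to C8 and carries one hydrogen. The bond C8-C3 breaks, and no connection forms between atoms that were apart, which opens the ring to a chain of four carbons. Three bonds of the former ring change their drawn order: C8-C2 rises to a double bond, C6-C3 rises to a double bond, and C2-C6 drops to a single bond. The one group that is changed stands on C3, an atom of the breaking bond. The trimethylsiloxy member has the trimethylsiloxy group there, bound through its oxygen, and the isopropyl member has the isopropyl group, bound through its methine carbon. Each product is a vinylketene with that group on the chain end C3, an alkene between C3 and C6, and the ketene unit at C2 and C8, where the carbonyl oxygen stays on C8.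

No lower barrier is named where the two lie within 1.0 kcal/mol; the kind of energy and the medium stay the same throughout: electronic energy, in the gas phase; the zero of both barriers is the reactant at its lowest located minimum; one set of geometries, from B3LYP-D3(BJ)/def2-SVP, serves both levels.

At B3LYP-D3(BJ)/def2-SVP, the trimethylsiloxy member has a barrier of 34.1 kcal/mol and the isopropyl member one of 28.8 kcal/mol; between the two lies a gap of 5.3 kcal/mol, the isopropyl member being the lower.

At ωB97M-V/def2-TZVP the barrier is 37.8 kcal/mol for the trimethylsiloxy member and 31.9 kcal/mol for the isopropyl member; between the two lies a gap of 5.9 kcal/mol, the isopropyl member being the lower.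

From B3LYP-D3(BJ)/def2-SVP to ωB97M-V/def2-TZVP the trimethylsiloxy member's barrier moves by +3.7 kcal/mol and the isopropyl member's by +3.1 kcal/mol; the isopropyl member's barrier less the trimethylsiloxy member's makes a gap of -5.3 kcal/mol before the change and of -5.9 kcal/mol after, a move of 0.6 kcal/mol.

Across 350 counted pairs of 307 reactions in this class, a single barrier moves by a median of 3.1 kcal/mol, the gap of a pair by a median of 0.5 kcal/mol, signs left aside; eight of ten gaps keep within 0.9 kcal/mol; the order that is called at B3LYP-D3(BJ)/def2-SVP, in 237 pairs, stands at ωB97M-V/def2-TZVP in 192, is turned round in none and is too close to call in 45; this pair is among those counted.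

When a further pair of the class is taken up, the gap at B3LYP-D3(BJ)/def2-SVP carries over to ωB97M-V/def2-TZVP as it is, within 0.9 kcal/mol in eight cases of ten; a barrier by itself moves by 3.1 kcal/mol in the median, at least twice as far as a gap (0.5 kcal/mol); the 0.9 kcal/mol comes from the spread of the gaps' moves and holds nothing of the error of either level.

This pair's gap moves by 0.6 kcal/mol, within the 0.9 kcal/mol that eight of ten keep; the order of the two holds, with the isopropyl member the lower at B3LYP-D3(BJ)/def2-SVP as at ωB97M-V/def2-TZVP.

How often such an estimate holds was counted on some computed cases of the class; for further cases it may hold less often.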